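The first thing one would notice is the pair of nitrogen-nitrogen double bonds bridging two carbons. The step as drawn runs `COC(=O)C[C@@:5]12C[C@H](C)[C@@H:9]([N:4]=[N:1]1)[N:6]=[N:7]2>>COC(=O)C[C:5]1=[N:1][N:4]=[CH:9][C@@H](C)C1.[N:6]#[N:7]`. As drawn, from left to right, this step is a retro-Diels-Alder loss of dinitrogen from the bridged adduct of an azine and an alkene or allene.

In the reactant, C5 and C9 are the bridgeheads. Three bridges link them: one through N1 and N4, one through N7 and N6, and a two-carbon bridge with a methyl group on the carbon next to C9. C5 also bears the side chain with the ester group, and C9 bears one hydrogen. C5-N7 and N6-C9 break, and the N7 and N6 pair leaves as `N#N`. C5-N1 and C9-N4 rise to double bonds, and N4-N1 drops to a single bond. That leaves the six-membered ring of `COC(=O)CC1=NN=C[C@@H](C)C1`.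

The forecaster reasoned that two weak carbon-nitrogen single bonds would be traded for a very strong triple bond. The forecaster concluded that the step should release a great deal of energy and that the transition state should be early. The forecaster expected the breaking bonds to be only moderately stretched at that point. The forecaster reasoned that the gain from the new ring would bring the barrier down. The forecaster argued that the quaternary bridgehead C5 could sustain partial radical or cationic character better than the hydrogen-bearing C9 could. The forecaster expected C5-N7 to be stretched somewhat more than N6-C9.

The optimised reactant carries a C5-N7 distance of 1.48 Å at the reactant end of the path and an N6-C9 distance of 1.47 Å. At the saddle point the calculation has a C5-N7 distance of 1.84 Å at the transition state. The forecast of 2.15 Å for C5-N7 turned out 0.31 Å too long. The other bridge bond comes next, with an N6-C9 distance of 1.80 Å. The forecast of 2.05 Å for N6-C9 turned out 0.25 Å too long. Side by side, N6-C9 at the transition state, 1.80 Å, is shorter than C5-N7, 1.84 Å.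

Then there is the energy of the step. Unless something else is named, an energy here is an electronic energy at ωB97M-V/def2-TZVP on geometries from B3LYP-D3(BJ)/def2-SVP in the gas phase and a barrier is counted from the reactant at its lowest located minimum. The step as a whole comes out with a reaction energy that comes to -36.5 kcal/mol between the separate, relaxed molecules of the two sides, in electronic energy at ωB97M-V/def2-TZVP//B3LYP-D3(BJ)/def2-SVP in the gas phase. As for the surroundings, going from the gas phase to the SMD (solvation model based on density) continuum model of acetonitrile at B3LYP-D3(BJ)/def2-SVP, in electronic energy, moves the barrier, counted from the reactant at its lowest located minimum, by 0.4 kcal/mol: the two values count as about the same. Going from the gas phase to the SMD (solvation model based on density) continuum model of toluene at B3LYP-D3(BJ)/def2-SVP, in electronic energy, moves the barrier, counted from the reactant at its lowest located minimum, by 0.3 kcal/mol: the two values count as about the same. Now the height of the climb itself: on the geometries optimised at B3LYP-D3(BJ)/def2-SVP, the saddle point's and those of the minima on both sides, the barrier in electronic energy above the reactant at its lowest located minimum in the gas phase comes to 10.1 kcal/mol at B3LYP-D3(BJ)/def2-SVP, 13.6 kcal/mol at PBE0-D3(BJ)/def2-SVP, 13.2 kcal/mol at ωB97X-D/6-311+G(d,p), 14.4 kcal/mol at ωB97X-D/def2-SVP and 12.9 kcal/mol at ωB97M-V/def2-TZVP. The blind forecast of 32.0 kcal/mol for the barrier in electronic energy above the reactant at its lowest located minimum at ωB97M-V/def2-TZVP//B3LYP-D3(BJ)/def2-SVP in the gas phase turned out 19.1 kcal/mol too high.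

How far have the bonds come at the top of that climb? Charges are IAO charges and bond orders are Wiberg bond orders in the IAO basis, at B3LYP-D3(BJ)/def2-SVP. The two breaking bonds show a C5-N7 bond order of 0.54 at the transition state and an N6-C9 bond order of 0.57. Around the ring the saddle point has a C5-N1 bond order of 1.27, a C9-N4 bond order of 1.28 and an N4-N1 bond order of 1.53. The departing pair of nitrogens shows an N7-N6 bond order of 2.35. Along the path the bonds change in one stage, and along the path C5-N7 and N6-C9 change together. C5-N7 has made 44% of its change in bond order at the transition state, and N6-C9 has made 41% of its change in bond order. On average the two breaking bonds stand at 43% of their change in bond order. The blind forecast that the transition state would be early does not hold: the transition state is central.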